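At the reactant end two separate molecules lie side by side, and every bond is still as drawn. One is `COC(=O)[C:7](C#N)=[N+:8]=[N-:2]`. Its carbon C7 carries a methyl ester group and a cyano group and is joined to N8, which in turn is joined to the terminal nitrogen N2. As drawn, N8 bears a positive formal charge and N2 a negative one. The other molecule is propyne, `C[C:5]#[CH:4]`, in which C5 carries the methyl group and C4 carries a hydrogen.

What has to happen to reach `COC(=O)[C@@:7]1(C#N)[N:8]=[N:2][CH:4]=[C:5]1C`? Two bonds form, C7-C5 and N2-C4. The first joins the carbon bearing the ester and cyano groups to the methyl-bearing carbon of the alkyne. The second joins the terminal nitrogen to the alkyne's hydrogen-bearing end. C7-N8 drops to a single bond, and C5-C4 drops from a triple to a double bond. The product ring, as drawn, counts five members: C7, N8, N2, C4 and C5.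

Three things are open. How high is the climb? Where on the path does the transition state lie? And how far has each of the two new bonds come at a given point?

Two conventions are needed to follow this. For the bonds, by bond order is meant the Wiberg bond order in the IAO basis. For the energies, the level is B3LYP-D3(BJ)/def2-SVP in the gas phase and the energies are given in electronic energy, unless something else is named; a barrier is counted from the complex of the two partners.

Where do the four atoms of the two new bonds stand near the start of the stretch? In the calculation, 2% into the stretch of the path in which the bonds change, the electronic energy at B3LYP-D3(BJ)/def2-SVP in the gas phase stands at 13.3 kcal/mol above the complex of the two partners; C7-C5 is 2.67 Å long (bond order 0.05), N2-C4 is 2.44 Å long (0.07).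

The next thing to ask is where the top of the profile lies. According to the computed path, the transition state comes at 36% of the stretch of the path in which the bonds change. There the reacting atoms form a ring of five atoms, with the ester carbonyl group s-trans to the reacting C7-N8 double bond. Judged by how far the bond changes have come, the transition state is early. Does the path pause anywhere between the two ends? On this, the path has a single stage.

What do the two contacts look like beyond the top? The atoms to watch are again C7 and C5 on one side, N2 and C4 on the other. At that stage, 49% into the stretch of the path in which the bonds change, the electronic energy at B3LYP-D3(BJ)/def2-SVP in the gas phase stands at 20.6 kcal/mol above the complex of the two partners; C7-C5 is 2.20 Å long (bond order 0.41), N2-C4 is 1.94 Å long (0.56).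

At which point does each new bond pass the midpoint of its own change? For the carbon-carbon contact, C7-C5 reaches half of its change at 55% of the stretch of the path in which the bonds change. For the nitrogen-carbon contact, N2-C4 reaches half of its change at 48% of that stretch.

That leaves the height of the climb. The path's own level yields a barrier of 23.2 kcal/mol in electronic energy above the complex of the two partners at B3LYP-D3(BJ)/def2-SVP in the gas phase. A single-point energy on the same geometries returns a barrier of 26.9 kcal/mol in electronic energy above the complex of the two partners at ωB97M-V/def2-TZVP//B3LYP-D3(BJ)/def2-SVP in the gas phase.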